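On seeing `c1ccc([C:9]#[N+:1][S-:6])cc1.C[C:3]#[C:8]C(F)F>>C[c:3]1[s:6][n:1][c:9](-c2ccccc2)[c:8]1C(F)F`, the forecaster thought of one transition state that would close both new bonds. The drawing supplies the material for that thought. C9 carries the phenyl ring and is triple-bonded to N1, and N1 is bonded to S6. N1 bears the formal positive charge and S6 the formal negative one. The alkyne carbons are C3, which bears a methyl group, and C8, which bears a difluoromethyl group. C9-C8 and S6-C3 are the two bonds that form. The product contains a five-membered ring. The step drawn here, read from left to right, is a 1,3-dipolar cycloaddition of a nitrile sulfide to an alkyne. Partner A is `[S-:6][N+:1]#[C:9]c1ccccc1`, which bears N1, S6 and C9, and partner B is `C[C:3]#[C:8]C(F)F`, which bears C3 and C8.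

The forecaster reasoned that the difluoromethyl group should make C8 the more electrophilic alkyne carbon, and that C9 would draw close to it, mistaking C9 for the nucleophilic terminus, which in a nitrile sulfide is the sulfur. The forecaster argued that a large, soft sulfur atom would keep a long bond to carbon, and that the S6-C3 separation would stay the longer of the two at the saddle point. The forecaster judged partner A to be a high-energy, short-lived dipole. It reasoned that closing the new ring would release a great deal of energy. It concluded that the saddle point should lie early, with both forming bonds still long. The forecaster thought that conjugation with the phenyl group on C9 would raise the barrier somewhat, and that the substituents of partner B would matter only slightly. It expected a low barrier above the complex of the two partners, along with a definite length for each forming bond.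

Three questions therefore stand open: how high the saddle point lies, what its forming bonds measure, and where it sits between the two ends of the path. For everything that comes next, the level is ωB97M-V/def2-TZVP//B3LYP-D3(BJ)/def2-SVP in the gas phase, the energies are given in electronic energy and a barrier is counted from the complex of the two partners, unless something else is named.

The profile comes first. The path runs in one stage. How high is the climb from the complex? The calculation gives a barrier of 17.6 kcal/mol in electronic energy above the complex of the two partners at ωB97M-V/def2-TZVP//B3LYP-D3(BJ)/def2-SVP in the gas phase. The blind forecast of 13.0 kcal/mol for the barrier in electronic energy above the complex of the two partners at ωB97M-V/def2-TZVP//B3LYP-D3(BJ)/def2-SVP in the gas phase turned out 4.6 kcal/mol too low. Over the whole step, the computed profile contains a -79.9 kcal/mol reaction energy in electronic energy between the minima at the two ends of the path at ωB97M-V/def2-TZVP//B3LYP-D3(BJ)/def2-SVP in the gas phase.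

The geometry of the saddle point is the next matter. On the carbon side, the optimised structure has a C9-C8 distance of 2.35 Å at the transition state. The forecast of 2.25 Å for C9-C8 turned out 0.10 Å too short, which counts as a hit. The sulfur side of the ring has an S6-C3 distance of 2.68 Å. The forecast of 2.55 Å for S6-C3 turned out 0.13 Å too short, which counts as a hit. For comparison, the product has a C9-C8 distance of 1.44 Å at the product end of the path and an S6-C3 distance of 1.73 Å.

What do the frontier orbitals of the separate partners look like? Partner A has the HOMO of partner A at -5.7 eV at B3LYP-D3(BJ)/def2-SVP and the LUMO of partner A at -1.9 eV at B3LYP-D3(BJ)/def2-SVP. Partner B has the HOMO of partner B at -7.8 eV at B3LYP-D3(BJ)/def2-SVP and the LUMO of partner B at 0.2 eV at B3LYP-D3(BJ)/def2-SVP. The gap from the HOMO of partner A to the LUMO of partner B at B3LYP-D3(BJ)/def2-SVP, 6.0 eV, and the gap from the HOMO of partner B to the LUMO of partner A at B3LYP-D3(BJ)/def2-SVP, 5.9 eV, are about the same.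

The electron distribution along the path is a separate question, and one convention applies to it and to the bonding analysis: charges are IAO charges and bond orders are Wiberg bond orders in the IAO basis, at B3LYP-D3(BJ)/def2-SVP. Partner A has given up 0.07 e of charge at the transition state, and partner B has taken up 0.07 e of charge at the transition state. S6 carries -0.10 e on S6 at the reactant end of the path and 0.03 e on S6 at the transition state. C9 carries 0.12 e on C9 at the reactant end of the path and 0.12 e on C9 at the transition state.

How far have the bonds come at the saddle point? The bond order of C9-C8 at the transition state, 0.21, and that of S6-C3, 0.24, are about the same. The two multiple bonds of the partners have a C9-N1 bond order of 2.18 at the transition state and a C8-C3 bond order of 2.52. C9-C8 has made 18% of its change in bond order, and S6-C3 has made 20% of its change in bond order. S6-C3 and C9-C8 are about equally far along at the transition state, with a synchronicity of 0.95 at the transition state. The two forming bonds have made 19% of their change in bond order on average at the transition state. The blind forecast that the transition state would be early holds: the saddle point is early.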